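Begin with the groups that sit next to the metal, and keep the whole step in view: `[RhH:1]<-1(<-[C-:2]#[O+])(<-[C-]#[O+])(<-[CH:5](Cn2c(c3c(n(C)c2=O)nc(-c2ccccc2)[nH]3)=O)=[CH2:3]1)<-[P](C1CCCCC1)(C1CCCCC1)C1CCCCC1>>[Rh:1]([C@H:5]([CH3:3])Cn1c(n(C)c2nc(-c3ccccc3)[nH]c2c1=O)=O)(<-[C-]#[O+])(<-[C-:2]#[O+])<-[P](C1CCCCC1)(C1CCCCC1)C1CCCCC1`

At the start Rh1 bears tricyclohexylphosphine and two carbon monoxide ligands. Beside these ligands you read H1, a hydrogen held directly on Rh1, and an alkene held side-on through C5 and C3. C3 is the end methylene of that alkene. C5 carries a further methylene, which leads to a ring nitrogen of a fused ring system with carbonyl groups, a methyl on nitrogen and a phenyl group. In the drawing, the phosphorus ligand and both carbonyl ligands stay on Rh1 from start to finish.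

Behind the coordinates and energies stands OrbMol v2 (a neural network potential). Which atoms move, then? As drawn, C3-H1 forms, and Rh1-H1 and Rh1-C3 break. What do you find at the finish? C3 has become a methyl group, and C5 stays on Rh1, with that methyl, the methylene chain and its own hydrogen around it. What name does this change carry? The step is an insertion of an alkene into a rhodium-hydrogen bond that gives the branched alkyl.

Now turn to what the drawing leaves open. Does the alkene lie ready for H1 to reach it? The alkene starts turned across the bond from Rh1 to H1 and must line up on the way. How far does H1 travel, and what happens to the metal's hold on carbon? Follow H1 along the path. Rh1-H1 goes from 1.56 Å at the outset to 1.62 Å at the top. At the top Rh1-C3 is 2.26 Å, and Rh1-C5 is 2.16 Å at the top. The angle C5-Rh1-H1 measures 77° at the top. C3-H1 moves from 1.58 Å at the top to 1.09 Å at the finish. What becomes of the alkene link itself? C5-C3 runs from 1.39 Å through 1.42 Å at the top to 1.54 Å. And does a carbonyl ligand feel the change? Take the one attached through C2. Rh1-C2 reads 1.97 Å at the top, against 1.93 Å at the outset and 1.88 Å at the finish.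

How much does this path cost? Start with where the energies come from. OrbMol v2 was fitted to ωB97M-V/def2-TZVPD, and a small network trained at this level on similar steps corrected its electronic energies. Electronic energies include no zero-point energy, and a hydrogen moves in this step. The scale is gas-phase electronic energy, from the first minimum. The path crosses a saddle point 17.2 kcal/mol above the start. One starting conformer lies behind the barrier. And where does the path end? The second minimum sits 1.3 kcal/mol above the first. Can the ligands on Rh1 take other places? Forms with the ligands rearranged were not computed.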